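Let us begin with what the forecaster can see. It has the drawing and the bonds that change, and it has no number from any calculation. So we put on the board only what it sees: `CC[n:1]1[n:6][c:7](C2CC2)[o:3][c:4]1=O>>CC[N-:1][N+:6]#[C:7]C1CC1.O=[C:4]=[O:3]`. On the left stands a five-membered ring, `CC[n:1]1[n:6][c:7](C2CC2)[o:3][c:4]1=O`. Going around it we meet N1, which carries the ethyl group, then N6, then C7 with the cyclopropyl group, then O3, then C4 with its carbonyl oxygen, and so back to N1. On the right stand two molecules, `CC[N-][N+]#CC1CC1` and `O=C=O`.

As drawn, from left to right, this step is a loss of carbon dioxide from a 1,3,4-oxadiazol-2(3H)-one to a nitrile imine.

Two bonds break, C7-O3 and N1-C4. So C4 leaves with two oxygens, and N1, N6 and C7 remain behind as a chain that still carries both groups. In the drawn product C7-N6 is a triple bond, with a formal positive charge on N6 and a formal negative charge on N1. In the small molecule C4-O3 is a double bond.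

Now we follow the reasoning from the drawing alone. The forecaster reasoned that the two bonds should stretch by unequal amounts. The forecaster thought of C7-O3 as a carbon-oxygen single bond that would give way readily. It reasoned that electrons pushed from O3 toward the new carbon-oxygen double bond should stretch it, and that the building of the C7-N6 triple bond should do the same. The forecaster argued that N1-C4 would be stiff as an amide-type bond with the N1 lone pair delocalised into the carbonyl. That bond should remain only moderately stretched at the transition state. The cyclopropyl and ethyl groups would each lower the barrier somewhat as mild donors. The forecaster reasoned that breaking two sigma bonds and the conjugation of the ring would still cost energy. The forecaster judged that two partly broken bonds should place the transition state at a central position along the path. From these lines the forecaster inferred a figure for the barrier and a length for each of the two bonds.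

We turn to the calculation, and we take the board in order: energies, then distances, then electrons. What follows is free energy (low modes after Grimme, 1 atm) at PBE0-D3(BJ)/def2-TZVP on geometries from B3LYP-D3(BJ)/def2-SVP in the gas phase, with each barrier counted from the reactant at its lowest located minimum, wherever nothing else is named.

How far apart do the two sides of the board lie? The calculation gives a 36.6 kcal/mol reaction energy between the separate, relaxed molecules of the two sides, in free energy (low modes after Grimme, 1 atm) at PBE0-D3(BJ)/def2-TZVP//B3LYP-D3(BJ)/def2-SVP in the gas phase.

And how high is the pass between them? The climb out of the ring comes to a barrier of 52.4 kcal/mol above the reactant at its lowest located minimum, in free energy (low modes after Grimme, 1 atm) at PBE0-D3(BJ)/def2-TZVP//B3LYP-D3(BJ)/def2-SVP in the gas phase. The blind forecast of 35.0 kcal/mol for the barrier in free energy (low modes after Grimme, 1 atm) above the reactant at its lowest located minimum at PBE0-D3(BJ)/def2-TZVP//B3LYP-D3(BJ)/def2-SVP in the gas phase proved 17.4 kcal/mol too low.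

Next come the distances. The ring we start from has C7-O3 at 1.36 Å at the reactant end of the path and N1-C4 at 1.37 Å. At the saddle point the optimised structure has C7-O3 at 2.52 Å at the transition state. The forecast of 2.05 Å for C7-O3 proved 0.47 Å too short. The other breaking bond, at the same point, stands at N1-C4 at 1.63 Å. The forecast of 1.80 Å for N1-C4 proved 0.17 Å too long.

Now we need the electrons, and we fix our terms. The charges are IAO charges and the bond orders are of Wiberg's kind, in the IAO basis, at B3LYP-D3(BJ)/def2-SVP. For the two breaking bonds the saddle point has a C7-O3 bond order of 0.09 at the transition state and an N1-C4 bond order of 0.66. Around them we write down a C7-N6 bond order of 2.22, a C4-O3 bond order of 1.56 and an N6-N1 bond order of 1.24.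

What about the atoms themselves? We pair the two ends of the climb for each atom. On O3 the pair is -0.32 e on O3 at the reactant end of the path and -0.55 e on O3 at the transition state. For C7 we have 0.31 e on C7 at the reactant end of the path and 0.21 e on C7 at the transition state. For N1 we have -0.07 e on N1 at the reactant end of the path and -0.14 e on N1 at the transition state. For C4 we have 0.53 e on C4 at the reactant end of the path and 0.57 e on C4 at the transition state.

Where on the path does that leave us? C7-O3 stands at 91% of its change in bond order, and N1-C4 stands at 45% of its change in bond order. At the transition state, C7-O3 is further along than N1-C4, with a synchronicity of 0.66 at the transition state. The two breaking bonds have made 68% of their change in bond order on average at the transition state. The blind forecast that the transition state would be central does not hold: this is a late transition state.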